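`C[C:2](=[NH:5])[O:4][CH2:1]/[CH:3]=[CH:6]/c1ccccn1`

N5-C6 has to form and O4-C1 has to break, and the reaction as drawn is `C[C:2](=[NH:5])[O:4][CH2:1]/[CH:3]=[CH:6]/c1ccccn1>>C[C:2]([NH:5][C@H:6](c1ccccn1)[CH:3]=[CH2:1])=[O:4]`. As drawn, from left to right, this step is a [3,3]-sigmatropic rearrangement of an allylic imidate to an amide (the Overman type). The starting molecule is the imidate: C2 carries a methyl group, a double bond to N5 and a single bond to O4, and N5 carries one hydrogen. O4 is joined to the methylene carbon C1, C1 to C3, and C3 by a double bond to C6, drawn trans. C6 carries one hydrogen and a pyridine ring, attached through the ring carbon next to the ring nitrogen. C2-O4 rises to a double bond and N5-C2 drops to a single bond, and C2 ends as the carbonyl carbon of the amide. C1-C3 rises to a double bond and C3-C6 drops to a single bond. In the product, C1 is the terminal carbon of a vinyl group on C6, and C6 is a stereocentre carrying N5, C3, the pyridine ring and one hydrogen, drawn as a single configuration. A barrier is counted from the reactant at its lowest located minimum; no structure was relaxed in a solvent model: each such model acts on the gas-phase geometries as they are; the level is B3LYP-D3(BJ)/def2-SVP throughout, and the kind of energy is electronic. For this step the calculation gives a barrier of 34.2 kcal/mol in the gas phase and of 33.3 kcal/mol in a conductor-like polarizable continuum model of acetonitrile: a change of -0.9 kcal/mol. Among the steps counted for the class, 395 in all, the median shift of the barrier is -1.9 kcal/mol; eight of ten lie between -3.3 kcal/mol and -0.4 kcal/mol; this step belongs to those counted and lies within that span. Should a further step of the class come up, to get the barrier in the conductor-like model of acetonitrile, take 1.9 kcal/mol off the one in the gas phase; the margin that goes with the estimate is 1.5 kcal/mol, the farthest that the span runs from its median; the margin is on the shift alone, not on how true the continuum model is; with 1.5 kcal/mol of margin on 1.9 kcal/mol, eight cases of ten share the sign of the shift, while its size runs from -3.3 kcal/mol to -0.4 kcal/mol. Taking this step as the case, 34.2 kcal/mol less 1.9 kcal/mol is 32.3 kcal/mol; computed in the conductor-like model of acetonitrile, the barrier is 33.3 kcal/mol, and that leaves 1.0 kcal/mol, inside the margin; with nothing taken off the gap would be 0.9 kcal/mol: on this step the rule does worse than leaving the barrier as it is.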